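`CN(C)C(=O)[C@@H:9]([CH3:6])[O:7][CH:2]=[O:8]`

As drawn, C9 carries four different groups: the carbonyl carbon of a dimethylamide group, one hydrogen, the methyl carbon C6 and the ester oxygen O7. C6 bears three hydrogens, among them H6, and no other substituent. O7 joins C9 to C2, a formyl carbon that bears one hydrogen and the doubly bonded oxygen O8. The reactant `C[C@@H](OC=O)C(=O)N(C)C` is therefore a formate ester whose alcohol carbon stands directly on an amide carbonyl carbon. The two products are `C=CC(=O)N(C)C`, an acrylamide that keeps the dimethylamide group, and `O=CO`, formic acid. With the reacting atoms labelled, the step is `CN(C)C(=O)[C@@H:9]([CH3:6])[O:7][CH:2]=[O:8]>>CN(C)C(=O)[CH:9]=[CH2:6].[O:7]=[CH:2][OH:8]`. The step drawn here, read from left to right, is an ester pyrolysis (syn elimination of an acid from a carboxylic or carbonic ester).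

One molecule goes over into two. H6 leaves C6 and ends on O8: the H6-O8 bond forms and the H6-C6 bond breaks. The C9-O7 bond breaks as well, and this cuts the formyl unit away from the amide fragment. The three remaining bonds on the list change order. C6-C9 rises to a double bond, which is the alkene of the product; C9 keeps its hydrogen and the dimethylamide group, and C6 keeps two hydrogens. O7-C2 rises to a double bond, and C2-O8 drops to a single bond. The two oxygens thereby exchange roles: O7, the ester oxygen of the reactant, becomes the carbonyl oxygen of formic acid, and O8, the carbonyl oxygen of the reactant, becomes its hydroxyl oxygen. C2 keeps its hydrogen throughout. C9, a stereocentre in the reactant, is an alkene carbon in the product. The carbonyl group of the amide and the two methyl groups on its nitrogen stand outside the list of changing bonds. At the saddle point the reacting atoms form a ring of six atoms, with the amide carbonyl group s-cis to the forming C6-C9 double bond; going round the ring, they are C6, H6, O8, C2, O7 and C9.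

At B3LYP-D3(BJ)/def2-SVP in the gas phase: electronic energies, counted from the minimum at the reactant end of the path; a bond's progress is the share made of its change in Wiberg bond order between the path's two ends. This step's barrier is 44.9 kcal/mol and its reaction energy +2.4 kcal/mol. The saddle point in numbers: H6-O8 1.35 Å (bond order 0.33), H6-C6 1.28 Å (bond order 0.50) and C9-O7 2.07 Å (bond order 0.32). 53%: so far, on the mean, the three forming and breaking bonds have come at the saddle point; over 54 steps of the class, computed alike, the median is 53%, and the middle eight tenths run from 50% to 55%: this step lies inside that span. Halved at the median of their reaction energies, +9.6 kcal/mol, these steps show a median of 52% at the saddle points of the less uphill half and of 54% in the other half: 2 points apart, the less uphill half the less far along, but step by step the tie is weak (a correlation of +0.35 between reaction energy and progress; under +0.50): in this class the two halves do not part clearly; this step is of the less uphill half. Three classes, computed alike and ordered by their median reaction energies, each with that median and, behind it, the median of how far the bonds have come at its saddle points: a 1,3-dipolar cycloaddition of an azimine to an alkyne, 158 steps: -51.5 kcal/mol, 30%; a Claisen-type [3,3]-sigmatropic rearrangement of an allyl vinyl or allyl aryl ether, sulfide or amine, 2,117 steps: -16.3 kcal/mol, 44%; this step's class, 54 steps: +9.6 kcal/mol, 53%. Eight of ten or more of the steps of this step's class keep within 3 points of its median; allow for as much on a next step of the class.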